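Notes to self on `C=C[NH+:4]([O-:8])[CH:2]=C>>C=C[NH:4][O:8][CH:2]=C`. Two bonds change: C2-O8 forms and N4-C2 breaks. Which other reactions change these same two bonds, and how near does a number taken from them come to this barrier?

Structures to begin with. The reactant `C=C[NH+:4]([O-:8])[CH:2]=C` has N4 with a formal positive charge, bonded to a hydrogen, to two vinyl groups and to O8, which has the formal negative charge. C2 is the nitrogen-bound carbon of one vinyl group. In the product `C=C[NH:4][O:8][CH:2]=C` the formal charges are gone. N4 keeps its hydrogen, the other vinyl group and its bond to O8, and C2 now sits on O8. So the vinyl group moves from nitrogen to the neighbouring oxygen. The reacting atoms N4, O8 and C2 form a ring of three atoms at the transition state. As for where on the path that point lies, the saddle point is early.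

Now the comparison set. What makes it one set, and over what are its numbers counted?

The members of the class share this much: C2-O8 forms, and N4-C2 breaks, from one reactant molecule, in the RGD1 data set, computed anew at B3LYP-D3(BJ)/def2-SVP. Nothing else is shared by rule. The numbers of the class are counted over the 47 reactions of this class from the RGD1 data set that we have computed anew, each with a path of our own that joins its two ends.

Convention for the energies, written down once: barriers are counted from the minimum at the reactant end of the path; unless something else is named they are given in electronic energy, in the gas phase, at ωB97M-V/def2-TZVP//B3LYP-D3(BJ)/def2-SVP.

How close does such a card come when it is tested on its own entries? The test leaves a mean absolute error of 8.0 kcal/mol for the card's own estimate of the barrier in electronic energy (the median of the other members), each member left out in turn. Counted another way, for 15% of the members the left-out estimate lies within two kcal/mol of the calculated barrier. I keep both numbers next to whatever the card says below.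

The anchor itself is a median barrier of the class of 27.2 kcal/mol in electronic energy above the minimum at the reactant end of the path. Toward the upper end of the spread stands a 90th-percentile barrier of the class of 35.3 kcal/mol. The median is a statistic of the comparison set; it is not this reaction's barrier.

What does the card say for this case when this case is left out? Here the class card's estimate of 26.9 kcal/mol for the barrier in electronic energy above the minimum at the reactant end of the path at ωB97M-V/def2-TZVP//B3LYP-D3(BJ)/def2-SVP in the gas phase, made without this reaction, came out 3.2 kcal/mol too low.

The reaction's own path has a barrier of 30.1 kcal/mol in electronic energy above the minimum at the reactant end of the path at ωB97M-V/def2-TZVP//B3LYP-D3(BJ)/def2-SVP in the gas phase. Between its two ends the calculation finds a reaction energy of -26.9 kcal/mol in electronic energy between the minima at the two ends of the path at ωB97M-V/def2-TZVP//B3LYP-D3(BJ)/def2-SVP in the gas phase.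

Lengths last. How long are the two changing bonds at the saddle points of the comparison set? For the breaking bond the card has a median N4-C2 length of 1.59 Å at the transition states of the class, with a 90th-percentile N4-C2 length of 1.99 Å. For the forming bond I only noted the near end of the spread, a 10th-percentile C2-O8 length of 1.65 Å. Applied to this reaction, the class card's estimate of 1.71 Å for C2-O8 at the transition state, made without this reaction, came out 0.02 Å too long, and the class card's estimate of 1.59 Å for N4-C2 at the transition state, made without this reaction, came out exactly right. The optimised saddle point of this reaction has C2-O8 at 1.69 Å and N4-C2 at 1.59 Å at the transition state.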